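`CC(C[C:3](=[O:4])[CH2:9][OH:1])[CH:2]=[O:8]`

I start with the bonds. O1-H1 breaks. C9-C3 breaks. O4-H1 forms. C3-C2 forms. C3-O8 forms. That is the whole list of bonds made and broken, and I want to see it in the drawing before I ask for any energy.

The starting molecule is `CC(C[C:3](=[O:4])[CH2:9][OH:1])[CH:2]=[O:8]`. It is an open chain. C3 is a ketone carbon, double-bonded to O4. On one side C3 carries the methylene C9, and C9 carries the hydroxyl O1 with H1. Further along the chain stands the aldehyde, C2 with O8.

Now I move the atoms. H1 leaves O1 and ends on O4. C9 is cut from C3. What remains of that end is C9 with O1, and C9-O1 rises to a double bond. That fragment is formaldehyde, `[O:1]=[CH2:9]`. Good, one product is settled.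

The rest has to close up. C3 has given up C9 and takes both atoms of the aldehyde. C3-O4 drops to a single bond, and O4 is now a hydroxyl oxygen. C2-O8 drops to a single bond. C3, C2 and O8 are joined pairwise, so a three-membered ring with one oxygen is drawn. C3 and C2 were already linked through two chain carbons, so a four-membered carbon ring is drawn as well. The two rings share one edge. The product is `CC1C[C:3]2([OH:4])[O:8][CH:2]12`.

So a chain turns into a bicycle plus a small carbonyl compound, in the same step. How high is the barrier for that? What does the reaction energy come to? And how much do these numbers differ when the energy is taken at another level on the same optimised structures?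

I fix the convention: unless something else is named, an energy here is an electronic energy at B3LYP-D3(BJ)/def2-SVP in the gas phase, and a barrier is counted from the minimum at the reactant end of the path.

For the climb to the saddle point the calculation gives a 96.1 kcal/mol barrier in electronic energy above the minimum at the reactant end of the path at B3LYP-D3(BJ)/def2-SVP in the gas phase. The two ends of the path are separated by a 52.2 kcal/mol reaction energy in electronic energy between the minima at the two ends of the path at B3LYP-D3(BJ)/def2-SVP in the gas phase.

Now the other levels, one by one. I begin with the level that keeps the basis set. Here I find a 95.4 kcal/mol barrier in electronic energy above the minimum at the reactant end of the path at B3LYP/def2-SVP//B3LYP-D3(BJ)/def2-SVP in the gas phase. As for the shift, set against B3LYP-D3(BJ)/def2-SVP, B3LYP/def2-SVP//B3LYP-D3(BJ)/def2-SVP moves the barrier, counted from the minimum at the reactant end of the path, by 0.7 kcal/mol, which counts as about the same, both in electronic energy in the gas phase. Its counterpart for the whole step is a 49.8 kcal/mol reaction energy in electronic energy between the minima at the two ends of the path at B3LYP/def2-SVP//B3LYP-D3(BJ)/def2-SVP in the gas phase.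

Next level. The single points yield a 96.8 kcal/mol barrier in electronic energy above the minimum at the reactant end of the path at M06-2X/def2-TZVP//B3LYP-D3(BJ)/def2-SVP in the gas phase. Set against B3LYP-D3(BJ)/def2-SVP, M06-2X/def2-TZVP//B3LYP-D3(BJ)/def2-SVP moves the barrier, counted from the minimum at the reactant end of the path, by 0.7 kcal/mol, which counts as about the same, both in electronic energy in the gas phase. Between the two minima there is a 49.4 kcal/mol reaction energy in electronic energy between the minima at the two ends of the path at M06-2X/def2-TZVP//B3LYP-D3(BJ)/def2-SVP in the gas phase.

One level remains. The saddle point now stands for a 99.2 kcal/mol barrier in electronic energy above the minimum at the reactant end of the path at ωB97M-V/def2-TZVP//B3LYP-D3(BJ)/def2-SVP in the gas phase. For the step as a whole I note a 49.9 kcal/mol reaction energy in electronic energy between the minima at the two ends of the path at ωB97M-V/def2-TZVP//B3LYP-D3(BJ)/def2-SVP in the gas phase. And the shift: set against B3LYP-D3(BJ)/def2-SVP, ωB97M-V/def2-TZVP//B3LYP-D3(BJ)/def2-SVP raises the barrier, counted from the minimum at the reactant end of the path, by 3.1 kcal/mol, both in electronic energy in the gas phase.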